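A: Begin with what the forecaster could see. It had the two drawn structures, the list of bonds that change, the level and the medium. It had no energy, no length and no bond order from any calculation.

B: Then let us read what it read. What is the reactant?

A: `c1ccc(/[C:8](=[CH:2]/[CH:7]=[CH2:5])[CH:6]=[CH2:4])nc1`. A chain of six carbon atoms with three double bonds, and a pyridyl ring on C8. C4 and C5 are the two methylene ends.

B: And the product?

A: `c1ccc([C:8]2=[CH:6][CH2:4][CH2:5][CH:7]=[CH:2]2)nc1`. The chain has become a six-membered ring. C5-C4 forms. C5-C7, C2-C8 and C6-C4 each drop to a single bond. C7-C2 and C8-C6 each rise to a double bond.

B: How did the forecaster get from that to a barrier?

A: The forecaster reasoned that the triene would have to coil up before its ends could reach each other. It expected a moderate barrier for the unsubstituted chain on that ground. The forecaster argued that a pyridyl group on C8 would sit away from both ends and should press on neither. It thought the ring would stay conjugated with the carbon skeleton on both sides of the path, so that both ends should be lowered alike. The forecaster concluded that the barrier should stay close to that of the plain triene. It also assumed that the count would start from a relaxed and probably extended reactant.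

B: And the shape of the saddle point?

A: The forecaster pictured a roughly synchronous closure. It expected a forming bond still clearly longer than a single bond, with the double bonds already reorganising. It guessed that the transition state would be central.

B: Now the calculation. How many stages does the path have?

A: Here the path has a single stage.

B: Where do the two methylene ends stand at the top?

A: The optimised saddle point has C5-C4 at 2.27 Å at the transition state. On that distance, the forecast of 2.15 Å for C5-C4 is 0.12 Å shorter than the calculated value and counts as a hit. The closed ring then has C5-C4 at 1.53 Å at the product end of the path.

B: What about the bond orders? Say how they are defined.

A: For what comes next, the bond orders are of Wiberg's kind, in the IAO basis and the charges are IAO charges, at B3LYP-D3(BJ)/def2-SVP. The new bond shows a C5-C4 bond order of 0.41 at the transition state. For three bonds of the chain the analysis finds a C5-C7 bond order of 1.47, a C2-C8 bond order of 1.37 and a C6-C4 bond order of 1.50. The remaining two show a C7-C2 bond order of 1.45 and a C8-C6 bond order of 1.37.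

B: How far along is the closure, then?

A: In terms of progress, C5-C4 stands at 41% of its change in bond order. The blind forecast that the transition state would be central holds: the saddle point is central.

B: Does charge pile up on the ends?

A: The population analysis puts -0.27 e on C5 at the reactant end of the path and -0.27 e on C5 at the transition state. For the other end it puts -0.28 e on C4 at the reactant end of the path and -0.27 e on C4 at the transition state.

B: Now the energies. Under which convention?

A: Throughout, energies are given in electronic energy at ωB97M-V/def2-TZVP//B3LYP-D3(BJ)/def2-SVP in the gas phase, unless something else is named, and a barrier is counted from the minimum at the reactant end of the path. The ring closure comes with a -27.8 kcal/mol reaction energy in electronic energy between the minima at the two ends of the path at ωB97M-V/def2-TZVP//B3LYP-D3(BJ)/def2-SVP in the gas phase.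

B: Does a surrounding medium move the barrier?

A: For the one solvent, going from the gas phase to the SMD (solvation model based on density) continuum model of toluene at B3LYP-D3(BJ)/def2-SVP, in electronic energy, moves the barrier, counted from the reactant at its lowest located minimum, by 0.6 kcal/mol, which counts as about the same. For the other, going from the gas phase to the SMD (solvation model based on density) continuum model of acetonitrile at B3LYP-D3(BJ)/def2-SVP, in electronic energy, moves the barrier, counted from the reactant at its lowest located minimum, by 0.6 kcal/mol, which counts as about the same.

B: And the height itself?

A: Across the methods, the barrier in electronic energy above the minimum at the reactant end of the path in the gas phase, always with the saddle point and the minima on both sides as optimised at B3LYP-D3(BJ)/def2-SVP, comes to 18.1 kcal/mol at B3LYP-D3(BJ)/def2-SVP, 19.3 kcal/mol at B3LYP/6-31G(d), 16.8 kcal/mol at PBE0-D3(BJ)/def2-SVP, 22.1 kcal/mol at ωB97X-D/6-311+G(d,p) and 22.3 kcal/mol at ωB97M-V/def2-TZVP. Against the last of these values, the blind forecast of 28.0 kcal/mol for the barrier in electronic energy above the minimum at the reactant end of the path at ωB97M-V/def2-TZVP//B3LYP-D3(BJ)/def2-SVP in the gas phase lies 5.7 kcal/mol over the calculated value.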